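The forecaster's first thought was that both groups leaving the amine would have to converge on one acceptor atom. It pictured the five reacting atoms as a cramped cyclic array.

What do the drawn structures say? The reactants are `CC[N:5]=[O:9]` and `C[CH2:4][CH:8](C)[NH2:1]`, and the products are `[H]/[N:1]=[CH:8]\C` and `CC[NH+:5]([O-:9])[CH2:4]C`. In the reactants H1 sits on N1 and C4 is bonded to C8. In the products both H1 and C4 are bonded to N5, which carries a formal positive charge beside a formally negative O9. N1-H1 breaks and C8-C4 breaks. H1-N5 forms and C4-N5 forms. C8-N1 rises to a double bond, and N5-O9 drops to a single bond.

How high did the forecaster expect the barrier to be? The forecaster reasoned that breaking an unactivated carbon-carbon single bond while an alkyl group shifts to nitrogen would be very costly. It reasoned that the migrating carbon would have to become almost five-coordinate, and that no group on it would stabilise such an arrangement. The forecaster thought that the product side would offer no help, since the charge separation of the amine oxide would go unstabilised in the gas phase. It expected the loss of the nitrogen-oxygen double bond to be repaid only in part by the new imine double bond. From an energetically unfavourable step and a cramped ring the forecaster inferred a very high barrier.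

What look did it expect for the transition state? The forecaster concluded that the transition state should resemble the products. The carbon-carbon bond was expected to be heavily stretched there. The forecaster judged the hydrogen transfer to be the harder call. It reasoned that the nitroso nitrogen would become more basic as the ethyl group attaches, and that N1 would become more acidic as iminium character builds at C8. The hydrogen was therefore expected to lie nearer to the accepting nitrogen than to its donor, at a distance still beyond that of a finished bond.

Bond orders (Wiberg, IAO basis) and IAO charges are ours, at B3LYP-D3(BJ)/def2-SVP on the geometries of the RGD1 data set. The saddle point and the energies are that set's own: electronic energies at B3LYP-D3/TZVP in the gas phase, each side as the set optimised it, each molecule on its own. The set assigned the saddle point to this reaction with a trained classifier, and it reports no path followed from it at a DFT level.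

How long is the breaking carbon-carbon bond? The optimised saddle point has C8-C4 measuring 2.53 Å at the transition state. On this length, the forecast of 2.20 Å for C8-C4 is 0.33 Å shorter than the calculated value.

Where does the hydrogen sit? The same geometry shows N1-H1 measuring 1.09 Å and H1-N5 measuring 1.59 Å. The forecast of 1.25 Å for H1-N5 is 0.34 Å shorter than the calculated value.

What of the new bond to carbon? The ring of five reacting atoms closes with C4-N5 measuring 2.38 Å, and the bond orders give C4-N5 with a bond order of 0.34.

What does the step cost? The calculation finds a reaction energy that comes to 10.4 kcal/mol. The way back has a 53.5 kcal/mol reverse barrier above the separate products. In the forward direction there is a 64.0 kcal/mol barrier above the separate reactants. For the height, the blind forecast of 80.0 kcal/mol for the barrier lies 16.0 kcal/mol over the calculated value.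

How far has each bond come? In bond order, C8-C4 has made 70% of its change in bond order at the transition state, and C4-N5 has made 37% of its change in bond order. For the two bonds to hydrogen, N1-H1 has made 28% of its change in bond order, and H1-N5 has made 26% of its change in bond order. At the transition state, C8-C4 is further along than C4-N5. Over all four, the four forming and breaking bonds have made 40% of their change in bond order on average at the transition state. As to the look of the saddle point, the blind forecast that the transition state would be late does not hold: the transition state is central. A second calculation, at the more reliable ωB97M-V/def2-TZVP//B3LYP-D3(BJ)/def2-SVP and with each molecule at its lowest located minimum, gives this step a forward barrier of 79.0 kcal/mol.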